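Start with the groups on the reacting atoms in `C[CH2:8][OH:1].FC(F)(F)[C:3](c1ccccc1Cl)=[O:4]>>C[CH:8]=[O:1].FC(F)(F)[C@H:3](c1ccccc1Cl)[OH:4]`. C3 is a ketone carbon, double-bonded to O4, and it carries a trifluoromethyl group on one side and a benzene ring on the other, with a chlorine on the ring carbon next to the point of attachment. C8, in ethanol, carries a methyl group, the oxygen O1 and two hydrogens, one of them the named H8. H1 is bonded to O1.

Comparing the two sides of the drawing, H8 leaves C8 and ends on C3, and H1 leaves O1 and ends on O4. The H8-C3 and H1-O4 bonds form; the H8-C8 and O1-H1 bonds break. C8-O1 rises to a double bond, giving the aldehyde `CC=O`, and C3-O4 drops to a single bond, giving the alcohol `[OH:4][C@@H:3](c1ccccc1Cl)C(F)(F)F`. C3 ends up with four different groups, and the drawing shows one of the two mirror-image forms.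

The step drawn here, read from left to right, is an uncatalysed transfer of two hydrogens from an alcohol to a carbonyl group.

As a synthetic chemist, I have three plain questions. How high is the barrier to passing H8 and H1 across? How far does that number differ from one level of theory to another on the same structures? And what does the whole step release or cost at each level?

The saddle point and the minima on both sides were optimised at B3LYP-D3(BJ)/def2-SVP, and both other levels are single points on those geometries. Here the level is B3LYP-D3(BJ)/def2-SVP in the gas phase, energies are told in electronic energy and a barrier is measured from the separated molecules, save where something else is named.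

Taking the barrier to begin with, the calculation finds a 12.6 kcal/mol barrier above the separated molecules, in electronic energy at B3LYP-D3(BJ)/def2-SVP in the gas phase. A single point on that saddle point gives a 23.5 kcal/mol barrier above the separated molecules, in electronic energy at B3LYP/6-31G(d)//B3LYP-D3(BJ)/def2-SVP in the gas phase. The remaining single point comes to a 22.3 kcal/mol barrier above the separated molecules, in electronic energy at ωB97M-V/def2-TZVP//B3LYP-D3(BJ)/def2-SVP in the gas phase.

Now the whole step, from the ketone and ethanol to the aldehyde and the alcohol. The optimised minima have a reaction energy that comes to -9.2 kcal/mol between the separate, relaxed molecules of the two sides, in electronic energy at B3LYP-D3(BJ)/def2-SVP in the gas phase. The first single point brings a reaction energy that comes to -7.2 kcal/mol between the separate, relaxed molecules of the two sides, in electronic energy at B3LYP/6-31G(d)//B3LYP-D3(BJ)/def2-SVP in the gas phase. The second one brings a reaction energy that comes to -9.7 kcal/mol between the separate, relaxed molecules of the two sides, in electronic energy at ωB97M-V/def2-TZVP//B3LYP-D3(BJ)/def2-SVP in the gas phase.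

Back to the saddle point, with the level of the geometries as the reference. For the first single point, from B3LYP-D3(BJ)/def2-SVP to B3LYP/6-31G(d)//B3LYP-D3(BJ)/def2-SVP the barrier, counted from the separated molecules, rises by 10.9 kcal/mol; both barriers are in electronic energy in the gas phase. For the second, from B3LYP-D3(BJ)/def2-SVP to ωB97M-V/def2-TZVP//B3LYP-D3(BJ)/def2-SVP the barrier, counted from the separated molecules, rises by 9.7 kcal/mol; both barriers are in electronic energy in the gas phase.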